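In the reactant `C/[C:2](=[N:7]/[C:1](N)=[O:6])[CH2:5]C`, C2 is the carbon of a carbon-nitrogen double bond. It carries a methyl group and the ethyl group whose methylene carbon is C5. Its partner N7 is bonded to the carbonyl carbon C1, and C1 bears an amino group and the carbonyl oxygen O6.

What has to happen to reach `C[C-:2]=[N+:7]=[C:1](N)[O:6][CH2:5]C`? The ethyl group leaves C2 and arrives at O6. In terms of bonds, C5-C2 breaks and C5-O6 forms. In the product as drawn, C1-O6 drops to a single bond and C1-N7 rises to a double bond, while C2 is written with a negative and N7 with a positive formal charge.

Which atoms take part at the saddle point? They are C5, C2, N7, C1 and O6, and at the saddle point they form a ring of five atoms. The saddle point and the minima on both sides of it were optimised at B3LYP-D3(BJ)/def2-SVP.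

How high is the climb, and how much does its value move when the energy on these structures is taken at another level? A convention comes before any value: energies are given in electronic energy at B3LYP-D3(BJ)/def2-SVP in the gas phase, unless something else is named, and a barrier is counted from the minimum at the reactant end of the path.

What does the step to the level named M06-2X do? The calculation gives a clear statement: in electronic energy in the gas phase, the change from B3LYP-D3(BJ)/def2-SVP to M06-2X/def2-TZVP//B3LYP-D3(BJ)/def2-SVP raises the barrier, counted from the minimum at the reactant end of the path, by 5.4 kcal/mol.

And the step to the third level? Here the calculation finds that in electronic energy in the gas phase, the change from B3LYP-D3(BJ)/def2-SVP to ωB97M-V/def2-TZVP//B3LYP-D3(BJ)/def2-SVP raises the barrier, counted from the minimum at the reactant end of the path, by 3.3 kcal/mol.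

What are the barriers themselves, in this order of levels? According to the calculation, keeping the structures of the saddle point and of the minima on both sides as B3LYP-D3(BJ)/def2-SVP gave them, the barrier in electronic energy above the minimum at the reactant end of the path in the gas phase is 99.7 kcal/mol at B3LYP-D3(BJ)/def2-SVP, 105.1 kcal/mol at M06-2X/def2-TZVP and 103.0 kcal/mol at ωB97M-V/def2-TZVP.

Where does the product end of the path lie at the geometry's own level? The calculation gives a reaction energy of 66.4 kcal/mol in electronic energy between the minima at the two ends of the path at B3LYP-D3(BJ)/def2-SVP in the gas phase. For the next level it gives a reaction energy of 66.7 kcal/mol in electronic energy between the minima at the two ends of the path at M06-2X/def2-TZVP//B3LYP-D3(BJ)/def2-SVP in the gas phase. For the third it gives a reaction energy of 69.0 kcal/mol in electronic energy between the minima at the two ends of the path at ωB97M-V/def2-TZVP//B3LYP-D3(BJ)/def2-SVP in the gas phase.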